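Here is what the forecaster had in front of it: `O1[C@]2(C=C[C@@H](OC(/C=C/c3cc(O)c(cc3)O)=O)[C@H]([OH:7])C2)C(OC1(C)C)=O.[n+:5]1(ccn(C)c1)[C:3](C)=O.C(=O)(C(C)C)[O-:6]>>O=[C:3]([O:7][C@H]1[C@@H](C=C[C@]2(OC(C)(C)OC2=O)C1)OC(/C=C/c1cc(O)c(cc1)O)=O)C.C(C)(C(=O)[OH:6])C.n1(cc[n:5]c1)C`. The forecaster had the structures, the changing bonds, the method and the questions, but no number. The forecaster thought at once that O7 should attack C3 as O6 removed H7.

In kind, the step is an acyl transfer from an acyl imidazolium ion to an alcohol, with a carboxylate taking the proton. You can read the drawn change straight off the structures: O7-C3 and H7-O6 form, C3-N5 and O7-H7 break. In the substrate, O7 carries H7 and stands on the ring carbon next to the one bearing the ester oxygen. C3 is the acetyl carbon bonded to N5 of the ring cation, and O6 belongs to the isobutyrate.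

What should the reactants look like as a pair? The forecaster expected a tight ion pair with the carboxylate held close to both partners. That close pairing of charge should stabilise the reactants. The acetyl carbon should be strongly electrophilic because the cationic ring should be an excellent leaving group. The forecaster reasoned that the transfer should run strongly downhill because the charges would be neutralised. The forecaster also expected some cost: the ion pair would have to reorganise, the secondary alcohol would be somewhat hindered by the neighbouring ester, and the carbonyl would have to pyramidalise. The forecaster inferred a figure for the barrier from this balance.

And the proton? The forecaster reasoned that an alcohol would be much less acidic than the carboxylic acid. The carboxylate alone would then have little pull on the proton. Once bonded to the cationic acyl carbon, O7 should become much more acidic. The proton transfer should then advance with the carbon-oxygen bond formation. The forecaster expected H7 in flight between the two oxygens at the transition state. It thought H7 would lie slightly nearer O6 because O7 would be the stronger acid there.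

Now to the calculation. Both energies and geometries were taken from a neural network potential, OrbMol v2. The potential approximates ωB97M-V with def2-TZVPD. The electronic energies were corrected by a small network trained on like steps at the potential's target DFT level. Gas-phase electronic energy is meant, measured from the minimum on the reactant side; at the start of the path the molecules lie together as one complex.

How high is the climb? The calculation arrives at a barrier of 16.4 kcal/mol. The blind forecast of 9.0 kcal/mol for the barrier lies 7.4 kcal/mol under the calculated value. For the energy of the whole step there is an energy of reaction of -15.3 kcal/mol from the first minimum to the last, the products lying together as one complex. A single arrangement and conformer of the partners was followed, and a lower one may exist.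

What about the geometry of the saddle point itself? The bond orders are Wiberg values, by GFN2-xTB. On the leaving side you find a C3-N5 distance of 1.45 Å at the reactant end and C3-N5 measuring 1.51 Å at the saddle point. The computed structure shows a bond order of 0.84 for C3-N5. On the attacking side come O7-C3 measuring 1.36 Å at the product end and O7-C3 measuring 1.98 Å at the saddle. Beside that stands a bond order of 0.30 for O7-C3.

Where is H7? At O7 you read a bond order of 0.47 for O7-H7. The distances there are O7-H7 measuring 1.00 Å at the path's start and O7-H7 measuring 1.14 Å at the transition state. The forecast of 1.23 Å for O7-H7 is 0.09 Å longer than the calculated value.

And at O6? The computed structure shows a bond order of 0.35 for H7-O6. The distances on this side are H7-O6 measuring 0.98 Å at the end of the path and H7-O6 measuring 1.28 Å at the saddle. The guess of 1.20 Å for H7-O6 is 0.08 Å shorter than the calculated value. The guess that H7 would lie slightly nearer O6 did not hold: at this saddle it lies nearer O7. Electronic energies hold no zero-point energy, while a hydrogen moves in this step. At the end of this path the imidazole has left the carbon; a shallow tetrahedral adduct on the way is not ruled out at the reference level.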